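Start with the groups on and next to the reacting atoms, and read them from the drawing: `C[C:3](C)=[S+:8][O-:6].COC(=O)[C:4](OC(C)=O)=[CH2:9]>>COC(=O)[C@@:4]1(OC(C)=O)[O:6][S:8][C:3](C)(C)[CH2:9]1`. The step drawn here, read from left to right, is a 1,3-dipolar cycloaddition of a sulfine (a thiocarbonyl oxide) to an alkene. On the left, the sulfine `C[C:3](C)=[S+:8][O-:6]` has two methyl groups on C3, and C3 is double-bonded to S8. S8 carries a formal plus charge and bears O6, which carries a formal minus charge. What is its partner? The alkene `[CH2:9]=[C:4](OC(C)=O)C(=O)OC` has two unlike ends. C4 bears a methoxycarbonyl group and an acetoxy group, the latter attached through its ester oxygen, while C9 is a methylene end with two hydrogens. On the right stands one molecule, `COC(=O)[C@:4]1(OC(C)=O)[CH2:9][C:3](C)(C)[S:8][O:6]1`, built on a five-membered ring of C4, O6, S8, C3 and C9. Which bonds are new? Two bonds form: C3-C9 joins the dimethyl carbon of the sulfine to the methylene end, and O6-C4 joins the oxygen of the sulfine to the carbon with the two groups. Which are gone? No atom leaves its partner here, but the two double bonds at the reacting atoms are gone: C3-S8 drops to a single bond, and C9-C4 drops to a single bond. What do you find on the product side at the reacting atoms? The formal charges on S8 and O6 are absent as drawn. C4 is a stereocentre, with O6, C9 and its two groups around it, and the drawing gives one configuration there.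

The geometries come from B3LYP-D3(BJ)/def2-SVP and stay the same at both levels; all energies are electronic energies in the gas phase; reaction energies are differences between the separate, relaxed molecules of the two sides. For this step the calculation gives a reaction energy of -41.1 kcal/mol at B3LYP-D3(BJ)/def2-SVP and of -34.5 kcal/mol at ωB97M-V/def2-TZVP; that is a shift of +6.6 kcal/mol. Among the 512 steps counted for this class, the median shift is +8.1 kcal/mol and eight of ten fall between +6.5 kcal/mol and +9.6 kcal/mol; among those counted, this step lies inside that span. On a further step of the class, the class's rule gives its reaction energy at ωB97M-V/def2-TZVP as the one at B3LYP-D3(BJ)/def2-SVP plus 8.1 kcal/mol, give or take 1.6 kcal/mol, that span's farthest reach from its median; the margin is on the shift between the two levels alone, not on how accurate either level is. For this step the rule yields -41.1 kcal/mol plus 8.1 kcal/mol, that is -33.0 kcal/mol; at ωB97M-V/def2-TZVP the calculation gives -34.5 kcal/mol, a gap of 1.5 kcal/mol, inside the margin.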